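Look with me at what is drawn: `Fc1ccc([N:9]=[N+:6]=[N-:2])cc1.OC[C:4]#[CH:8]>>OC[c:4]1[n:2][n:6][n:9](-c2ccc(F)cc2)[cH:8]1`. You have the aryl azide `[N-:2]=[N+:6]=[N:9]c1ccc(F)cc1` and the alkyne `[CH:8]#[C:4]CO`, and the second member swaps that alkyne for `[CH:8]#[C:4]CC`. Which groups sit on the reacting atoms? N9 carries the fluorophenyl ring, C8 carries a hydrogen, and C4 carries the group that varies: hydroxymethyl in one member, ethyl in the other. Two bonds form, N9-C8 and N2-C4, and a ring of five atoms closes. The change sits directly on an atom that gains a bond.

What should such a change do? The forecaster reasoned that the oxygen of the hydroxymethyl group would pull on the alkyne and lower its orbitals a little. It expected the ethyl group to act as a mild donor. The forecaster argued that an electron-poor alkyne should react more readily with an aryl azide. It also pictured the hydroxyl group reaching toward N2 in the transition state and forming a weak contact there. It thought the ethyl group would offer nothing comparable. The forecaster expected the hydroxymethyl member to have the lower barrier and guessed a size for the gap.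

Unless something else is named, barriers are counted from the separated molecules and given in electronic energy, in the gas phase, at ωB97M-V/def2-TZVP//B3LYP-D3(BJ)/def2-SVP. On the direction of the effect, the blind forecast that the hydroxymethyl member would have the lower barrier holds: the barrier in electronic energy above the separated molecules at ωB97M-V/def2-TZVP//B3LYP-D3(BJ)/def2-SVP in the gas phase for the ethyl member, 20.3 kcal/mol, is higher than that for the hydroxymethyl member, 18.6 kcal/mol. The blind forecast of 2.0 kcal/mol for the gap by which the hydroxymethyl member would lie below the other, both barriers taken in electronic energy above the separated molecules at ωB97M-V/def2-TZVP//B3LYP-D3(BJ)/def2-SVP in the gas phase, came out 0.3 kcal/mol too large, which counts as a hit. Member against member, the barrier in electronic energy above the separated molecules at ωB97M-V/def2-TZVP//B3LYP-D3(BJ)/def2-SVP in the gas phase of the ethyl member lies 1.7 kcal/mol above that of the hydroxymethyl member.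

Now go to the transition states, and take the bonds one at a time. Bond orders are Wiberg bond orders in the IAO basis, at B3LYP-D3(BJ)/def2-SVP. Start at C4, where the group sits: how far has N2-C4 come, and how does it stand against N9-C8? At the transition state of the hydroxymethyl member, N2-C4 and N9-C8 are about equally far along, and at the transition state of the ethyl member, N2-C4 and N9-C8 are about equally far along. Step back to the whole saddle point: where on the path does it lie? The transition state is early in both members. What else can you set side by side? The two members are about the same in the mean share of their change in bond order that the two forming bonds have made, the share of its change in bond order that N9-C8 has made, the share of its change in bond order that N2-C4 has made and the synchronicity, all at the transition state.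

And where does the step end? The reaction energy in electronic energy between the separate, relaxed molecules of the two sides at ωB97M-V/def2-TZVP//B3LYP-D3(BJ)/def2-SVP in the gas phase for the ethyl member, -71.6 kcal/mol, is higher than that for the hydroxymethyl member, -73.6 kcal/mol.

One more question concerns the level used for the geometries: what barriers does it give you? The barrier in electronic energy above the separated molecules at B3LYP-D3(BJ)/def2-SVP in the gas phase for the hydroxymethyl member, 12.0 kcal/mol, is lower than that for the ethyl member, 14.5 kcal/mol.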